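`[CH:4]#[N+:7][CH2-:3].FC(F)(F)[C:6]#[N:2]>>FC(F)(F)[C:6]1=[N:2][CH2:3][N:7]=[CH:4]1`

`[CH:4]#[N+:7][CH2-:3].Fc1cc(F)cc([C:6]#[N:2])c1>>Fc1cc(F)cc([C:6]2=[N:2][CH2:3][N:7]=[CH:4]2)c1`

Taken from left to right as drawn, the one reaction is a 1,3-dipolar cycloaddition of a nitrile ylide to a cyano group and so is the other.

The trifluoromethyl member and the 3,5-difluorophenyl member have the same left-hand partner, the nitrile ylide, drawn with a triple bond between N7 and the terminal carbon C4, which carries one hydrogen, and a single bond from the positively charged N7 to the negatively charged methylene carbon C3. In each member this ylide stands beside a nitrile whose cyano group consists of C6 and N2. The right-hand side of each reaction is one neutral molecule, a five-membered ring with the atoms C6, N2, C3, N7 and C4 in that order. Two bonds are new on the right-hand side: C4-C6 and C3-N2. No bond is gone altogether. C6-N2, a triple bond on the left-hand side, is a double bond on the right-hand side, and the triple bond of the ylide is a double bond there too. The formal charges are gone. The one group that is changed is the group on C6: a trifluoromethyl group in the trifluoromethyl member, a 3,5-difluorophenyl group in the 3,5-difluorophenyl member. On both sides of each reaction this group is bonded through one of its carbon atoms directly to C6, an atom whose bonds change. The two fluorine atoms of the 3,5-difluorophenyl group stand on the phenyl ring, away from C6.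

A reaction energy is, for both members, the difference between the separate, relaxed molecules of the two sides, left-hand side subtracted from right-hand side; only the kind of energy changes; level and medium stay B3LYP-D3(BJ)/def2-SVP and the gas phase; neither kind of energy has structures of its own: structures and harmonic frequencies are those of B3LYP-D3(BJ)/def2-SVP; reaction energies are ranked with their signs, the more negative being the lower, and not ranked at 1.0 kcal/mol or less apart; the zero-point-corrected energy of a molecule is its electronic energy together with what its harmonic vibrations hold at absolute zero.

The trifluoromethyl member has a reaction energy of -70.2 kcal/mol in electronic energy, the 3,5-difluorophenyl member one of -63.9 kcal/mol; the trifluoromethyl member's reaction energy is the lower of the two, by 6.3 kcal/mol.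

For the reaction energy in the zero-point-corrected energy the calculation returns -64.4 kcal/mol for the trifluoromethyl member and -58.1 kcal/mol for the 3,5-difluorophenyl member: a difference of 6.3 kcal/mol, and the trifluoromethyl member lies lower.

Subtracting the trifluoromethyl member's reaction energy from the 3,5-difluorophenyl member's gives the energy of a formal exchange: the 3,5-difluorophenyl member's reaction forwards, the trifluoromethyl member's backwards.

The step from electronic energy to the zero-point-corrected energy changes the reaction energy of the trifluoromethyl member by +5.8 kcal/mol and that of the 3,5-difluorophenyl member by +5.8 kcal/mol: the difference stays at +6.3 kcal/mol, the same to the tenth.

For this class the count runs over 38 pairs, which draw on 30 reactions: the median shift of a reaction energy is 5.5 kcal/mol in size, the median change of a difference 0.2 kcal/mol; eight in ten differences change by 0.5 kcal/mol or less; ranking is possible in electronic energy for 27 pairs: in the zero-point-corrected energy the ranking comes out the same in 26, opposite in none, too close to call in 1; this pair is part of that count.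

Looking ahead to the next pair of this class, no correction is applied: the difference in electronic energy is taken over in the zero-point-corrected energy, and eight times out of ten that misses by 0.5 kcal/mol or less; of the 27 ranked pairs the ranking survives in 26; the 0.2 kcal/mol of a difference compares with 5.5 kcal/mol for a reaction energy on its own: at least double; whether the harmonic treatment is right in itself, these counts do not say.

In this pair the difference is the same to the tenth at both settings, within the rule's 0.5 kcal/mol; the ranking is the same both times: the trifluoromethyl member lies lower in electronic energy and in the zero-point-corrected energy.

How often such an estimate holds was counted on some computed cases of the class; for further cases it may hold less often.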